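`C[Si](C)(C)[C@H:4]([CH2:9][CH:8]=[CH2:6])[CH:7]=[CH2:2]`

Two sigma bonds carry this rearrangement: C6-C2 forms and C9-C4 breaks. The reactant `C[Si](C)(C)[C@H:4]([CH2:9][CH:8]=[CH2:6])[CH:7]=[CH2:2]` holds two terminal alkene units joined through C4 and C9, with the trimethylsilyl group on C4. In the product `C[Si](C)(C)/[CH:4]=[CH:7]/[CH2:2][CH2:6][CH:8]=[CH2:9]` the silyl-bearing carbon has become part of an alkene. Reading the drawn structures, C4-C7 rises to a double bond and C8-C9 rises to a double bond, while C7-C2 drops to a single bond and C6-C8 drops to a single bond. The six labelled carbons are thus all involved, and at the saddle point the reacting atoms form a ring of six atoms in a chair shape.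

What the structures leave open is the height of the climb. How high is the barrier at the level at which the stationary points were located? By how much does the number move when other levels are applied as single points on the same set of optimised structures? And where does the product stand in energy relative to the reactant? For the energies a convention is needed: the level is B3LYP-D3(BJ)/def2-SVP in the gas phase and the energies are given in electronic energy, unless something else is named; a barrier is counted from the reactant at its lowest located minimum.

On the matter of the climb, the barrier in electronic energy above the reactant at its lowest located minimum in the gas phase, always with the saddle point and the minima on both sides as optimised at B3LYP-D3(BJ)/def2-SVP, comes to 30.7 kcal/mol at B3LYP-D3(BJ)/def2-SVP, 33.1 kcal/mol at B3LYP/def2-SVP, 34.3 kcal/mol at M06-2X/6-311+G(d,p) and 36.9 kcal/mol at ωB97X-D/6-311+G(d,p).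

The reaction energies form a separate question. At the geometry's own level the calculation gives a -1.7 kcal/mol reaction energy in electronic energy between the separate, relaxed molecules of the two sides at B3LYP-D3(BJ)/def2-SVP in the gas phase. With the dispersion-free variant the calculation gives a -4.2 kcal/mol reaction energy in electronic energy between the separate, relaxed molecules of the two sides at B3LYP/def2-SVP//B3LYP-D3(BJ)/def2-SVP in the gas phase. Next the calculation gives a -0.8 kcal/mol reaction energy in electronic energy between the separate, relaxed molecules of the two sides at M06-2X/6-311+G(d,p)//B3LYP-D3(BJ)/def2-SVP in the gas phase. The remaining value from the calculation is a -1.3 kcal/mol reaction energy in electronic energy between the separate, relaxed molecules of the two sides at ωB97X-D/6-311+G(d,p)//B3LYP-D3(BJ)/def2-SVP in the gas phase.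

There remain the displacements of the barrier against the geometry's own level, taken in the same order of levels. According to the calculation, set against B3LYP-D3(BJ)/def2-SVP, B3LYP/def2-SVP//B3LYP-D3(BJ)/def2-SVP raises the barrier, counted from the reactant at its lowest located minimum, by 2.4 kcal/mol, both in electronic energy in the gas phase. For the next level, the calculation shows that set against B3LYP-D3(BJ)/def2-SVP, M06-2X/6-311+G(d,p)//B3LYP-D3(BJ)/def2-SVP raises the barrier, counted from the reactant at its lowest located minimum, by 3.6 kcal/mol, both in electronic energy in the gas phase. For this one saddle point and the final level considered, the calculation shows that set against B3LYP-D3(BJ)/def2-SVP, ωB97X-D/6-311+G(d,p)//B3LYP-D3(BJ)/def2-SVP raises the barrier, counted from the reactant at its lowest located minimum, by 6.3 kcal/mol, both in electronic energy in the gas phase.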